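`[CH2:6]=[CH:3][CH:8]=[CH2:2].C[N:1]=[O:7]>>C[N:1]1[CH2:6][CH:3]=[CH:8][CH2:2][O:7]1`

`CC(=O)/[CH:6]=[CH:3]/[CH:8]=[CH2:2].C[N:1]=[O:7]>>CC(=O)[C@H:6]1[CH:3]=[CH:8][CH2:2][O:7][N:1]1C`

The two reactions shown share their class: either one, taken from left to right as drawn, is a hetero-Diels-Alder reaction of a diene with a heterodienophile.

Both reactions start from the same heterodienophile on the left-hand side: a methyl group on N1, and a double bond N1-O7. Its partner on that side in both cases is a chain of four carbons, with double bonds C6-C3 and C8-C2 joined through the single bond C3-C8. The right-hand side of each reaction is one molecule, built on a ring of six atoms that runs N1, C6, C3, C8, C2, O7 and back to N1. Two bonds stand there that the left-hand side lacks: C6-N1 forms and C2-O7 forms. No connection between atoms is gone, but C6-C3 drops to a single bond, C8-C2 drops to a single bond, N1-O7 drops to a single bond, and C3-C8 rises to a double bond. One group separates the two reactions, and it stands on C6: a hydrogen in the hydrogen member, where C6 starts as a methylene end, and an acetyl group in the acetyl member. On both sides of the reaction this group sits directly on an atom whose bonds change: on the left on the chain end C6, on the right on the ring carbon C6, bonded to N1.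

Either member's reaction energy is a difference between the separate, relaxed molecules of the two sides: right-hand side less left-hand side; in the solvent model no structure is relaxed again: reactants and products stand as optimised in the gas phase; lower means further towards the negative; at 1.0 kcal/mol or less apart, two reaction energies are too close to call; what is compared throughout is the electronic reaction energy at B3LYP-D3(BJ)/def2-SVP.

Taken in the gas phase, the reaction energy is -36.1 kcal/mol in the hydrogen member's case and -31.5 kcal/mol in the acetyl member's; the difference comes to 4.6 kcal/mol, and the lower value belongs to the hydrogen member.

The hydrogen member has a reaction energy of -34.7 kcal/mol in a conductor-like polarizable continuum model of acetonitrile, the acetyl member one of -28.8 kcal/mol; the two differ by 5.9 kcal/mol, with the hydrogen member the lower.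

Subtracting the hydrogen member's reaction energy from the acetyl member's gives the energy of a formal exchange: the acetyl member's reaction forwards, the hydrogen member's backwards.

From the gas phase to the conductor-like model of acetonitrile, +1.4 kcal/mol is the shift of the hydrogen member's reaction energy and +2.7 kcal/mol that of the acetyl member's; the difference between the two changes by 1.3 kcal/mol, from +4.6 kcal/mol to +5.9 kcal/mol.

From 470 reactions of this class 479 pairs were formed and counted: one reaction energy shifts by 2.1 kcal/mol and a pair's difference by 0.6 kcal/mol (median sizes); in eight pairs out of ten the difference changes by 1.3 kcal/mol at most; a lower member is named in the gas phase in 337 pairs; in the conductor-like model of acetonitrile that member stays lower in 318, gives way in 1, and the call is too close in 18; this pair was itself counted.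

Given a further pair from this class, the difference in the gas phase serves as the estimate in the conductor-like model of acetonitrile, to within 1.3 kcal/mol eight times out of ten; in 318 of the 337 ranked pairs the lower member stays the same; single reaction energies are shifted at least twice as much, 2.1 kcal/mol against 0.6 kcal/mol in the median; what is measured is the change of medium, not the error of the continuum model.

The rule, applied to this pair, misses by 1.3 kcal/mol, within the 1.3 kcal/mol allowed; in the gas phase as in the conductor-like model of acetonitrile, the lower reaction energy belongs to the hydrogen member.

How often such an estimate holds was counted on some computed cases of the class; for further cases it may hold less often.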